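The question: which pair of bonds does the sulfine `CC(C)/[CH:7]=[S+:6]/[O-:1]` form with the triple bond of `C[C:4]#[C:8]CC#N`, and how do the two pairings compare at their transition states?

Two bonds have to be made, and each runs from one end of the sulfine to one end of the triple bond. The sulfine offers C7, which carries the isopropyl group and is drawn double-bonded to S6, and O1, which is drawn on S6 with a negative charge. The triple bond offers C4, which bears the methyl group, and C8, which bears the cyanomethyl group. Whichever pairing is taken, C7-S6 drops to a single bond and the triple bond between C4 and C8 becomes a double bond. Two pairings are possible, and they name the two paths.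

Path 2 is drawn as `CC(C)/[CH:7]=[S+:6]/[O-:1].C[C:4]#[C:8]CC#N>>CC(C)[C@@H:7]1[S:6][O:1][C:4](C)=[C:8]1CC#N`. Path 2: this sulfine has two forms, and this step starts from the one with the larger group on carbon across from the oxygen; its barrier and reaction energy count from that form alone. Here C7-C8 forms and O1-C4 forms. The product `C[C:4]1=[C:8](CC#N)[C@H:7](C(C)C)[S:6][O:1]1` is a ring of five atoms, C7, S6, O1, C4 and C8, with the methyl group on the ring carbon bound to O1 and the cyanomethyl group on the ring carbon bound to C7.

Path 1 is drawn as `CC(C)/[CH:7]=[S+:6]/[O-:1].C[C:4]#[C:8]CC#N>>CC(C)[C@H:7]1[S:6][O:1][C:8](CC#N)=[C:4]1C`. Path 1: this sulfine has two forms, and this step starts from the one with the larger group on carbon across from the oxygen; its barrier and reaction energy count from that form alone. Here C7-C4 forms and O1-C8 forms. The product `C[C:4]1=[C:8](CC#N)[O:1][S:6][C@@H:7]1C(C)C` is again a ring of five atoms, now with the cyanomethyl group on the ring carbon bound to O1 and the methyl group on the ring carbon bound to C7. Both products keep the isopropyl group on C7, and C7 stays bound to S6. The two paths thus share their reacting atoms and differ in which carbon of the triple bond goes to which end of the sulfine.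

Three things are open. How long are the new bonds at each transition state, and how far have they come? What barrier does each path have? Does the calculation separate the two paths?

Start with the geometry. On either path the reacting atoms form a ring of five atoms at the transition state. Where the progress of a bond is given, the bond orders are of Wiberg's kind, in the IAO basis, at B3LYP-D3(BJ)/def2-SVP. The saddle point of path 2 shows 2.25 Å for C7-C8 and 2.19 Å for O1-C4 at the transition state of path 2. In bond order, C7-C8 stands at 32% of its change in bond order, and O1-C4 stands at 25% of its change in bond order. Turning to the other pairing, the saddle point of path 1 shows 2.26 Å for C7-C4 and 2.13 Å for O1-C8 at the transition state of path 1. In bond order, C7-C4 stands at 33% of its change in bond order, and O1-C8 stands at 27% of its change in bond order.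

Where do these structures stand on the way from the separated molecules to the products? The transition state is early in both paths.

How high are the two saddle points? For the energies, energies are given in electronic energy at ωB97M-V/def2-TZVP//B3LYP-D3(BJ)/def2-SVP in the gas phase and a barrier is counted from the separated molecules, unless something else is named. Setting the two paths side by side, the barrier in electronic energy above the separated molecules at ωB97M-V/def2-TZVP//B3LYP-D3(BJ)/def2-SVP in the gas phase on path 2, 21.3 kcal/mol, and that on path 1, 20.9 kcal/mol, are about the same. Expressed as a gap, the barrier in electronic energy above the separated molecules at ωB97M-V/def2-TZVP//B3LYP-D3(BJ)/def2-SVP in the gas phase of path 1 and that of path 2 lie 0.4 kcal/mol apart, which counts as about the same. For the verdict between them, path 1 and path 2 lie too close to name a winner.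

What of the other end of each path, the ring products? The reaction energy in electronic energy between the separate, relaxed molecules of the two sides at ωB97M-V/def2-TZVP//B3LYP-D3(BJ)/def2-SVP in the gas phase on path 1, -53.0 kcal/mol, is higher than that on path 2, -55.3 kcal/mol.

The optimised structures carry a pair of barriers of their own: the barrier in electronic energy above the separated molecules at B3LYP-D3(BJ)/def2-SVP in the gas phase on path 2, 10.9 kcal/mol, and that on path 1, 10.2 kcal/mol, are about the same.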